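The bonds to be made and broken are read from the drawn reaction, `C[S@:2](=O)[O:3][CH2:4][C:6]#[C:9]c1ccc(Br)cc1>>C[S@:2](=O)(=[O:3])[C:9](c1ccc(Br)cc1)=[C:6]=[CH2:4]`. The step drawn here, read from left to right, is a [2,3] rearrangement of a propargyl sulfinate to an allenyl sulfone. The new bond is C9-S2, and the bond lost is C4-O3. The reactant is a sulfinate ester: S2 carries a methyl group, an unlabelled oxygen joined by a double bond and O3 joined by a single bond, and the drawing gives S2 a defined configuration. O3 is bonded to the methylene carbon C4, and C4 is attached to C6 of the alkyne, whose other carbon, C9, bears a para-bromophenyl group. In the product, S2 is the sulfur of a sulfone, carrying the methyl group, two doubly bonded oxygens, one of them O3, and C9. C9 bears the para-bromophenyl group and is one end of the allene, C6 stands between C9 and C4, and C4 is the methylene end. O3-S2 rises to a double bond, C6-C4 rises to a double bond, and the triple bond C9-C6 becomes a double bond. At the saddle point the reacting atoms S2, O3, C4, C6 and C9 form a ring of five atoms. The level is B3LYP-D3(BJ)/def2-SVP throughout, and the kind of energy is electronic; every barrier is taken from the reactant at its lowest located minimum; the geometries are those optimised in the gas phase, and a solvent model enters by single-point energies on them. For this step the calculation gives a barrier of 33.8 kcal/mol in the gas phase and of 30.9 kcal/mol in a conductor-like polarizable continuum model of acetonitrile: a change of -2.9 kcal/mol. Among the steps counted for the class, 79 in all, the barrier shifts by a median of -1.9 kcal/mol, in eight of ten steps by -3.1 kcal/mol to -1.3 kcal/mol; this step is one of the counted; it lies within that span. As for a further step of this class, the barrier in the conductor-like model of acetonitrile is estimated as the one in the gas phase less 1.9 kcal/mol, the margin being 1.2 kcal/mol, the span's greatest distance from the median; the margin is as wide as the shift scatters in the class and says nothing of a model's accuracy; the margin of this class is larger than half of its median shift (1.2 kcal/mol against 1.9 kcal/mol): in eight of ten counted steps the barrier shifts the same way, by -3.1 kcal/mol at one end and -1.3 kcal/mol at the other. Worked through for this step, 33.8 kcal/mol less 1.9 kcal/mol equals 31.9 kcal/mol; computed in the conductor-like model of acetonitrile, the barrier is 30.9 kcal/mol; the gap, 1.0 kcal/mol, lies inside the margin; had nothing been taken off, 2.9 kcal/mol would lie between the two. The def2-SVP basis is too small for the bonds of oxidised sulfur. On the same geometries the more reliable ωB97M-V/def2-TZVP gives this step a gas-phase barrier of 28.3 kcal/mol.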